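The question is how high the barrier of the step `CS[C:4]1=[CH:9][C@@:6]2(F)[C:2](=O)[O:1][C@@H:5]1[CH:11]=[CH:10]2>>O=[C:2]=[O:1].CS[c:4]1[cH:5][cH:11][cH:10][c:6](F)[cH:9]1` lies, how long the two breaking bonds are at the transition state, and where along the path that transition state stands.

The forecaster could see the structures, the bonds that change, the level and the medium; it could see no number of the calculation. The structures show a six-membered carbocycle of C4, C9, C6, C10, C11 and C5, in which C9-C4 and C10-C11 are drawn double. C6 carries the fluorine and C4 carries the methylthio group. A lactone bridge of C2 and O1 spans C6 and C5, and C2 bears the carbonyl oxygen. Across the step C6-C2 and C5-O1 break, which releases carbon dioxide and leaves a benzene ring with the fluorine and the methylthio group on it. The step drawn here, read from left to right, is a retro-Diels-Alder loss of carbon dioxide from the bicyclic adduct of a 2-pyrone and an alkyne.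

The forecaster pictured both bonds being lost in one fragmentation. It reasoned, mistakenly, that loss of C6-C2 would leave C6 electron poor; the usual polarity leaves that bond's electrons with C6 and makes C5, which loses the oxygen, electron poor. From that mistaken premise it reasoned that the pentadienyl framework and lone-pair donation from the fluorine should carry the supposed positive character of C6. The forecaster judged that the methylthio group would not particularly favour charge at C5, and it expected C5-O1 to stretch less than C6-C2. The forecaster reasoned that the strong pull toward the products should bring the transition state with neither bond near severed. It expected both bonds to be clearly elongated and the transition state to be central. The forecaster inferred its barrier from the moderate heating it thought such extrusions need.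

Now the calculation, beginning with the geometry. The carbon-carbon bond of the bridge opens the path with a C6-C2 distance of 1.56 Å at the reactant end of the path and arrives at a C6-C2 distance of 1.78 Å at the transition state. The forecast of 2.25 Å for C6-C2 was 0.47 Å too long. The carbon-oxygen bond of the bridge opens with a C5-O1 distance of 1.46 Å at the reactant end of the path and arrives at a C5-O1 distance of 1.90 Å at the transition state. The forecast of 2.00 Å for C5-O1 was 0.10 Å too long, which counts as a hit. The forecast that C5-O1 would stretch less than C6-C2 does not hold. The saddle point has a single imaginary frequency of 644i cm-1, and of the stretching of the two breaking bonds in the imaginary mode, C6-C2 makes up 50%. The path has a single stage.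

Energies come next, and what follows is electronic energy at ωB97M-V/def2-TZVP on geometries from B3LYP-D3(BJ)/def2-SVP in the gas phase wherever nothing else is named, with each barrier counted from the reactant at its lowest located minimum. Across the whole step the calculation gives a reaction energy in electronic energy between the separate, relaxed molecules of the two sides at ωB97M-V/def2-TZVP//B3LYP-D3(BJ)/def2-SVP in the gas phase that comes to -45.5 kcal/mol. The climb to the saddle point comes out as a 20.8 kcal/mol barrier in electronic energy above the reactant at its lowest located minimum at ωB97M-V/def2-TZVP//B3LYP-D3(BJ)/def2-SVP in the gas phase. The blind forecast of 25.0 kcal/mol for the barrier in electronic energy above the reactant at its lowest located minimum at ωB97M-V/def2-TZVP//B3LYP-D3(BJ)/def2-SVP in the gas phase was 4.2 kcal/mol too high.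

Last comes the question of where the saddle point stands along the path, and here the bond orders are of Wiberg's kind, in the IAO basis and the charges are IAO charges, at B3LYP-D3(BJ)/def2-SVP. Inside the ring, the bonds drawn double in the reactant show a bond order of 1.69 for C10-C11 at the transition state and a bond order of 1.64 for C9-C4. Those on either side of C6 show a bond order of 1.10 for C6-C10 and a bond order of 1.07 for C6-C9. Those on either side of C5 show a bond order of 1.18 for C11-C5 and a bond order of 1.13 for C5-C4. The bridge itself has a bond order of 1.40 for O1-C2, and its two breaking bonds show a bond order of 0.59 for C6-C2 and a bond order of 0.47 for C5-O1. C6-C2 stands at 32% of its change in bond order, and C5-O1 stands at 48% of its change in bond order. At the transition state, C6-C2 is less advanced than C5-O1. On average the two breaking bonds stand at 40% of their change in bond order at the transition state. The blind forecast that the transition state would be central does not hold: the transition state is early.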